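Read across `COC[C@H:7]1[CH:8]=[N:1][CH2:5]1>>COC/[CH:7]=[CH:8]/[N:1]=[CH2:5]` and list the bonds that have to change. No new bond has to be made between atoms that were apart, and one has to be broken: C7-C5 breaks. Around it the rest of the drawing shifts: C7-C8 rises to a double bond, N1-C5 rises to a double bond, and C8-N1 drops to a single bond. On the left stands a ring of four atoms, C7, C8, N1 and C5, with a methoxymethyl group on C7. On the right stands an open chain with the same group at its end, and that group takes no part in the bond changes. As drawn, from left to right, this step is a four-electron ring opening of a 1-azetine.

The saddle point for this opening and the minima on both sides were optimised at B3LYP-D3(BJ)/def2-SVP. Every other level in this account is a single point on those geometries. Anyone planning around a barrier wants two answers here. How high is the barrier for breaking C7-C5? And how far does the number differ from one level to the next?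

What follows is electronic energy at B3LYP-D3(BJ)/def2-SVP in the gas phase wherever nothing else is named, with each barrier counted from the reactant at its lowest located minimum. On that footing, the opening of the ring comes with a 32.9 kcal/mol barrier in electronic energy above the reactant at its lowest located minimum at B3LYP-D3(BJ)/def2-SVP in the gas phase. Single points with two other basis sets are next. One gives a 33.3 kcal/mol barrier in electronic energy above the reactant at its lowest located minimum at B3LYP-D3(BJ)/6-31G(d)//B3LYP-D3(BJ)/def2-SVP in the gas phase. The other gives a 31.5 kcal/mol barrier in electronic energy above the reactant at its lowest located minimum at B3LYP-D3(BJ)/def2-TZVP//B3LYP-D3(BJ)/def2-SVP in the gas phase. A different functional, with the basis set of the geometry's own level, gives a 37.7 kcal/mol barrier in electronic energy above the reactant at its lowest located minimum at ωB97X-D/def2-SVP//B3LYP-D3(BJ)/def2-SVP in the gas phase.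

Now the two ends of the step, the ring against the open chain. The optimised structures give a reaction energy of -9.3 kcal/mol in electronic energy between the separate, relaxed molecules of the two sides at B3LYP-D3(BJ)/def2-SVP in the gas phase. In the same order of single points, the next figure is a reaction energy of -7.6 kcal/mol in electronic energy between the separate, relaxed molecules of the two sides at B3LYP-D3(BJ)/6-31G(d)//B3LYP-D3(BJ)/def2-SVP in the gas phase. Then comes a reaction energy of -10.3 kcal/mol in electronic energy between the separate, relaxed molecules of the two sides at B3LYP-D3(BJ)/def2-TZVP//B3LYP-D3(BJ)/def2-SVP in the gas phase, and the last figure is a reaction energy of -3.1 kcal/mol in electronic energy between the separate, relaxed molecules of the two sides at ωB97X-D/def2-SVP//B3LYP-D3(BJ)/def2-SVP in the gas phase.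

Back to the barrier, and to the gap between each single point and the geometry's own level. For the first of the two basis sets, set against B3LYP-D3(BJ)/def2-SVP, B3LYP-D3(BJ)/6-31G(d)//B3LYP-D3(BJ)/def2-SVP moves the barrier, counted from the reactant at its lowest located minimum, by 0.3 kcal/mol, which counts as about the same, both in electronic energy in the gas phase. For the second, set against B3LYP-D3(BJ)/def2-SVP, B3LYP-D3(BJ)/def2-TZVP//B3LYP-D3(BJ)/def2-SVP lowers the barrier, counted from the reactant at its lowest located minimum, by 1.5 kcal/mol, both in electronic energy in the gas phase. For the different functional, set against B3LYP-D3(BJ)/def2-SVP, ωB97X-D/def2-SVP//B3LYP-D3(BJ)/def2-SVP raises the barrier, counted from the reactant at its lowest located minimum, by 4.7 kcal/mol, both in electronic energy in the gas phase.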